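`O=[N+]([O-])c1cccc(/[CH:4]=[CH:7]\[CH2:5][O:8][CH:1]=[CH2:2])c1`

Start with the groups. C4 carries an aryl ring, and that ring bears a nitro group meta to C4. C4 is joined by a double bond to C7, drawn cis, with the aryl ring and C5 on the same side. C7 is joined to the methylene carbon C5, and C5 is bonded to the ether oxygen O8. O8 also carries C1, the inner carbon of a vinyl group, and C2 is the methylene end of that vinyl group. The chain thus runs C2, C1, O8, C5, C7, C4, with C2 and C4 at its two ends.

Written out, the step is `O=[N+]([O-])c1cccc(/[CH:4]=[CH:7]\[CH2:5][O:8][CH:1]=[CH2:2])c1>>O=[N+]([O-])c1cccc([C@@H:4]([CH2:2][CH:1]=[O:8])[CH:7]=[CH2:5])c1`.

The step drawn here, read from left to right, is a Claisen-type [3,3]-sigmatropic rearrangement of an allyl vinyl or allyl aryl ether, sulfide or amine.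

In the drawn product, C4 carries the aryl ring, one hydrogen, C2 and C7. C2 is a methylene carbon between C4 and C1, C1 and O8 make up an aldehyde group, and C7 and C5 make up a new vinyl group. So C2-C4 forms and O8-C5 breaks. C1-O8 rises to a double bond, and C5-C7 rises to a double bond. C2-C1 drops to a single bond, and C7-C4 drops to a single bond.

The numbers along the path need a convention. The level is B3LYP-D3(BJ)/def2-SVP in the gas phase, the energies are given in electronic energy and a barrier is counted from the minimum at the reactant end of the path, unless something else is named. By bond order is meant the Wiberg bond order in the IAO basis.

The pair to watch is C2-C4 with O8-C5: 1% into the stretch of the path in which the bonds change, the electronic energy at B3LYP-D3(BJ)/def2-SVP in the gas phase stands at 17.1 kcal/mol above the minimum at the reactant end of the path; C2-C4 is 2.80 Å long (bond order 0.02), O8-C5 is 1.50 Å long (0.87).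

Where does the transition state lie? The transition state is reached at 41% of the stretch of the path in which the bonds change.

How high does it stand? The climb comes to a 33.4 kcal/mol barrier in electronic energy above the minimum at the reactant end of the path at B3LYP-D3(BJ)/def2-SVP in the gas phase. Beside it stands a 40.4 kcal/mol barrier in electronic energy above the minimum at the reactant end of the path at ωB97M-V/def2-TZVP//B3LYP-D3(BJ)/def2-SVP in the gas phase.

At this saddle point the reacting atoms form a ring of six atoms, lying roughly as in the boat form of cyclohexane. Is the transition state early, central or late? Early or late is judged here by the bond orders: on average the two forming and breaking bonds have come 45% of their way at the transition state (early under 40%, late over 60%), which makes it central; the place on the way, in per cent of the stretch, is a second measure.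

Do C2-C4 and O8-C5 change in one go, or one after the other? Along the path C2-C4 lags behind O8-C5. O8-C5 has made half of its change by 32% of the stretch of the path in which the bonds change, and C2-C4 has made half of its change by 59% of that stretch.

Which of the two stands further along at the saddle point? O8-C5 is further along than C2-C4 at the transition state. The path runs in one stage.

Now to C2-C4 and O8-C5 again: 98% into the stretch of the path in which the bonds change, the electronic energy at B3LYP-D3(BJ)/def2-SVP in the gas phase stands at 5.8 kcal/mol above the minimum at the reactant end of the path; C2-C4 is 1.71 Å long (bond order 0.88), O8-C5 is 2.50 Å long (0.02).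

From the point at 98% of that stretch the energy has 19.1 kcal/mol yet to fall to the minimum at the product end of the path. The step as a whole has a reaction energy that comes to -13.3 kcal/mol in electronic energy between the minima at the two ends of the path at B3LYP-D3(BJ)/def2-SVP in the gas phase.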